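Which number do I quote as the barrier of this step?

In `O=[C:3]1[C@@H:6]2[C:2](c3ccccc3)=[CH:7][C@H:4]([O:9]1)[CH:10]=[C:8]2CO>>O=[C:3]=[O:9].OC[c:8]1[cH:6][c:2](-c2ccccc2)[cH:7][cH:4][cH:10]1`, two bonds have to break, C6-C3 and C4-O9, and the drawing marks no bond that forms. C3 and O9 make up a bridge between C6 and C4, and with both bonds cut that bridge leaves as carbon dioxide, in which O9-C3 rises to a double bond. What stays behind is a six-membered ring bearing a phenyl group and a hydroxymethyl group. In the reactant, C2-C7 and C8-C10 are the drawn double bonds of that ring, and C6 and C4 are its two bridgeheads. The step drawn here, read from left to right, is a retro-Diels-Alder loss of carbon dioxide from the bicyclic adduct of a 2-pyrone and an alkyne.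

How high is the saddle point between these structures? And when someone names one number for it, what kind of energy is that number, and where does the count start?

Let us fix a convention. Here, unless something else is named, an energy here is an electronic energy at ωB97M-V/def2-TZVP on geometries from B3LYP-D3(BJ)/def2-SVP in the gas phase, and a barrier is counted from the reactant at its lowest located minimum. On that footing the calculation finds a barrier of 19.1 kcal/mol in electronic energy above the reactant at its lowest located minimum at ωB97M-V/def2-TZVP//B3LYP-D3(BJ)/def2-SVP in the gas phase.

Now take the kinds of energy one at a time. With the zero-point term included, the climb comes out as a barrier of 17.5 kcal/mol in electronic energy with zero-point energy above the reactant at its lowest located minimum at ωB97M-V/def2-TZVP//B3LYP-D3(BJ)/def2-SVP in the gas phase. Enthalpy comes next, with a barrier of 17.6 kcal/mol in enthalpy above the reactant at its lowest located minimum at ωB97M-V/def2-TZVP//B3LYP-D3(BJ)/def2-SVP in the gas phase.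

For this step the calculation also has a barrier of 17.3 kcal/mol in free energy (harmonic, 1 atm) above the reactant at its lowest located minimum at ωB97M-V/def2-TZVP//B3LYP-D3(BJ)/def2-SVP in the gas phase. This quantity is the one that transition-state theory places in the exponent of the rate constant: the cost, at fixed temperature and pressure, of bringing a molecule from its starting state to the saddle point. Seen as a shift, going from electronic energy to free energy (harmonic, 1 atm) at B3LYP-D3(BJ)/def2-SVP in the gas phase lowers the barrier, counted from the reactant at its lowest located minimum, by 1.8 kcal/mol. The treatment of low modes is the next choice, and it brings a barrier of 17.4 kcal/mol in free energy (low modes after Grimme, 1 atm) above the reactant at its lowest located minimum at ωB97M-V/def2-TZVP//B3LYP-D3(BJ)/def2-SVP in the gas phase. The standard state is the last choice on our way. Here the step has a barrier of 17.3 kcal/mol in free energy (harmonic, 1 M) above the reactant at its lowest located minimum at ωB97M-V/def2-TZVP//B3LYP-D3(BJ)/def2-SVP in the gas phase, and beside it stands a barrier of 17.4 kcal/mol in free energy (low modes after Grimme, 1 M) above the reactant at its lowest located minimum at ωB97M-V/def2-TZVP//B3LYP-D3(BJ)/def2-SVP in the gas phase.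

From where is all this counted? So far the zero has been the reactant at its lowest located minimum. The path itself begins at a minimum of its own, and from that point the climb is a barrier of 16.4 kcal/mol in electronic energy above the minimum at the reactant end of the path at ωB97M-V/def2-TZVP//B3LYP-D3(BJ)/def2-SVP in the gas phase.

Where does the step lead? The step shows a reaction energy in electronic energy between the minima at the two ends of the path at B3LYP-D3(BJ)/def2-SVP in the gas phase that comes to -53.3 kcal/mol. It also shows a reaction energy in electronic energy between the minima at the two ends of the path at ωB97M-V/def2-TZVP//B3LYP-D3(BJ)/def2-SVP in the gas phase that comes to -47.5 kcal/mol.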